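Picture the forecaster's desk, and you will see what it had and what it lacked. It saw the two structures, the bonds that change and what was asked; it saw no number of the calculation. You get the same view now: `[C@H]1(n2c3c(ncn[c:7]3[Cl:6])nc2)CO[C@@H](CO)O1.C1CCC[NH:8]1>>C([C@@H]1OC[C@H](n2cnc3ncn[c:7]([NH+:8]4CCCC4)c32)O1)O.[Cl-:6]`. Read it from left to right. In the substrate, C7 carries Cl6 and sits in a six-membered ring. In the pyrrolidine, N8 carries one hydrogen and sits in a five-membered ring. On the right, C7 is bonded to N8, which bears a positive charge, and Cl6 stands alone as chloride. So C7-N8 forms and C7-Cl6 breaks. The drawing shows an attack by a neutral amine at a heteroaryl carbon that carries chlorine.

What would you reason from those structures alone? The forecaster reasoned that two ring nitrogens drew charge away from C7. It reasoned that this made C7 a good site for attack. It judged pyrrolidine to be a compact and strongly nucleophilic amine. What should stand against that? The forecaster argued that two neutral partners had to separate charge in the gas phase. It expected that penalty to govern the height of the barrier, despite the activated ring. And the transition state? The forecaster judged that N8 had to lie close to C7, since the ring could expel chloride only after taking up enough charge. It expected C7-Cl6 to be clearly stretched, since C7 would pyramidalise and the chlorine would take on charge.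

Now open the calculation. Both geometries and energies were produced by a neural network potential named OrbMol v2. Gas-phase electronic energy is meant, counted from the complex of the two partners. Look across the whole step: the calculation gives a -16.0 kcal/mol reaction energy, from one end of the path to the other, the products staying together as an ion pair. What is the barrier? Next comes a 13.6 kcal/mol barrier. The blind forecast of 30.0 kcal/mol for the barrier lies 16.4 kcal/mol over the calculated value. A single conformer and arrangement of the partners was followed, and a lower one is not ruled out.

Now the saddle point itself. Charges and Wiberg bond orders are from GFN2-xTB. How far have the two bonds come? The optimised structure carries a C7-N8 bond order of 0.47 in the transition structure beside a C7-Cl6 bond order of 0.82. What about the lengths? Take the bond that forms. You find a C7-N8 separation of 1.46 Å at the path's end, and the saddle point shows C7-N8 at 1.83 Å at the transition state. The forecast of 1.70 Å for C7-N8 is 0.13 Å shorter than the calculated value. Then take the bond that breaks. You find a C7-Cl6 length of 1.73 Å at the start of the path, and the saddle point shows a C7-Cl6 separation of 1.85 Å in the transition state. The forecast of 2.25 Å for C7-Cl6 is 0.40 Å longer than the calculated value. The potential aims to copy ωB97M-V in def2-TZVPD. The energy of the saddle point was lowered by three tenths of a kcal/mol, a correction fitted to DFT on similar steps.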